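`C[N:1]([C:3](c1cccc(Cl)c1)=[O:5])[SiH:8](C)C>>C/[N:1]=[C:3](\c1cccc(Cl)c1)[O:5][SiH:8](C)C`

`C[N:1]([CH:3]=[O:5])[SiH:8](C)C>>C/[N:1]=[CH:3]/[O:5][SiH:8](C)C`

As drawn, from left to right, either reaction is a 1,3-shift of a silyl group from nitrogen to oxygen.

What stays the same in both reactions is the working end of the molecule. N1 carries a methyl group and a dimethylsilyl group, meaning a silicon, Si8, with two methyl groups and one hydrogen on it. N1 is also bonded to the carbonyl carbon C3, and C3 carries the carbonyl oxygen O5. Each starting material is an amide with silicon on its nitrogen. The bond changes are the same in the two reactions: Si8-O5 forms and Si8-N1 breaks. N1-C3 rises to a double bond and C3-O5 drops to a single bond. The one group that differs sits on C3. In the 3-chlorophenyl member, C3 carries a benzene ring with a chlorine at the meta position, and the starting material is a benzamide. In the hydrogen member, C3 carries a plain hydrogen, and the starting material is a formamide. C3 stands between N1 and O5, the two atoms that lose and gain the silicon, so the changed group sits right next to both. Each product has a methyl group on N1, a double bond from N1 to C3, and the dimethylsilyl group on O5, with the group on C3 carried over unchanged.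

Gaps of 1.0 kcal/mol or less are left uncalled; one set of geometries, from the gas phase, serves both media; every barrier below is an electronic energy at B3LYP-D3(BJ)/def2-SVP; the zero of both barriers is the reactant at its lowest located minimum. The barriers in the gas phase are 14.4 kcal/mol for the 3-chlorophenyl member and 20.0 kcal/mol for the hydrogen member: the 3-chlorophenyl member has the lower barrier, by 5.6 kcal/mol. In a conductor-like polarizable continuum model of acetonitrile, the 3-chlorophenyl member has a barrier of 15.3 kcal/mol and the hydrogen member one of 19.8 kcal/mol: the two lie 4.5 kcal/mol apart, and the 3-chlorophenyl member has the lower barrier. Going from the gas phase to the conductor-like model of acetonitrile, the barrier of the 3-chlorophenyl member moves by +0.9 kcal/mol, that of the hydrogen member by -0.2 kcal/mol; the gap between the two, counted as the hydrogen member's barrier less the 3-chlorophenyl member's, changes from +5.6 kcal/mol to +4.5 kcal/mol, by 1.1 kcal/mol. Across 244 counted pairs of 171 reactions in this class, 0.8 kcal/mol is the median size of a barrier's move and 0.2 kcal/mol that of a gap's; eight of ten gaps move by 0.5 kcal/mol or less; counted over the 162 pairs whose gap is called in the gas phase: the same order in the conductor-like model of acetonitrile in 152, the other order in none, too close to call in 10; this pair is among those counted. With a further pair of the class in view, the gap in the gas phase carries over to the conductor-like model of acetonitrile as it is, within 0.5 kcal/mol in eight cases of ten; a single barrier is another matter: its median move, 0.8 kcal/mol, is at least twice the gap's, 0.2 kcal/mol; these numbers leave aside how near the continuum model comes to the truth. The gap of this pair moves by 1.1 kcal/mol, which lies beyond the 0.5 kcal/mol that covers eight cases of ten; the 3-chlorophenyl member has the lower barrier in the gas phase and in the conductor-like model of acetonitrile alike: the order holds.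

How often such an estimate holds was counted on some computed cases of the class; for further cases it may hold less often.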